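Question: how high is the barrier of the step `CS(=O)(=O)[N:5]=[N+:8]=[N-:4].CC/[CH:7]=[CH:6]\C>>CC[C@H:7]1[N:4]=[N:8][N:5](S(C)(=O)=O)[C@H:6]1C`, and how far does that number differ from level to level?

The ring in which the bonds change has five atoms at the saddle point: N5, N8, N4, C7 and C6. The azide brings its three nitrogens in a row, with N5 carrying the methylsulfonyl group, N8 in the middle and N4 at the end of the chain. The alkene brings C6, which carries a methyl group, and C7, which carries an ethyl group. Reading the two sides of the arrow, two bonds form, N5-C6 and N4-C7. C6-C7 drops to a single bond. N5-N8 drops to a single bond. The drawn product holds a ring of five atoms, with N8 and N4 joined by a double bond and the methylsulfonyl group on N5.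

As drawn, from left to right, this step is a 1,3-dipolar cycloaddition of an azide to an alkene.

The saddle point and the minima on both sides were optimised at B3LYP-D3(BJ)/def2-SVP, the geometry's own level. Every other level in this answer is a single point on those structures. Two questions are open. How high does the saddle point stand above the separated molecules? And how far beneath them does the product lie at each level?

For the energies, unless the sentence names something else, read every energy as electronic energy at B3LYP-D3(BJ)/def2-SVP in the gas phase and every barrier as measured from the separated molecules. The structures as optimised carry a 10.6 kcal/mol barrier in electronic energy above the separated molecules at B3LYP-D3(BJ)/def2-SVP in the gas phase. The two sides of the arrow are separated by a reaction energy that comes to -31.1 kcal/mol in electronic energy between the separate, relaxed molecules of the two sides at B3LYP-D3(BJ)/def2-SVP in the gas phase.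

The single points come next. The saddle point in the first of them carries a 15.2 kcal/mol barrier in electronic energy above the separated molecules at PBE0-D3(BJ)/def2-TZVP//B3LYP-D3(BJ)/def2-SVP in the gas phase. The reaction is assigned a reaction energy that comes to -31.5 kcal/mol in electronic energy between the separate, relaxed molecules of the two sides at PBE0-D3(BJ)/def2-TZVP//B3LYP-D3(BJ)/def2-SVP in the gas phase. Set against B3LYP-D3(BJ)/def2-SVP, PBE0-D3(BJ)/def2-TZVP//B3LYP-D3(BJ)/def2-SVP raises the barrier, counted from the separated molecules, by 4.6 kcal/mol; both barriers are in electronic energy in the gas phase.

The remaining two levels share one name and differ in basis set, and they come in turn. With the first basis set the saddle point carries a 15.6 kcal/mol barrier in electronic energy above the separated molecules at ωB97X-D/def2-SVP//B3LYP-D3(BJ)/def2-SVP in the gas phase. The reaction is assigned a reaction energy that comes to -37.8 kcal/mol in electronic energy between the separate, relaxed molecules of the two sides at ωB97X-D/def2-SVP//B3LYP-D3(BJ)/def2-SVP in the gas phase. Set against B3LYP-D3(BJ)/def2-SVP, ωB97X-D/def2-SVP//B3LYP-D3(BJ)/def2-SVP raises the barrier, counted from the separated molecules, by 5.0 kcal/mol; both barriers are in electronic energy in the gas phase. With the second basis set the saddle point carries a 16.1 kcal/mol barrier in electronic energy above the separated molecules at ωB97X-D/6-311+G(d,p)//B3LYP-D3(BJ)/def2-SVP in the gas phase. The reaction is assigned a reaction energy that comes to -34.7 kcal/mol in electronic energy between the separate, relaxed molecules of the two sides at ωB97X-D/6-311+G(d,p)//B3LYP-D3(BJ)/def2-SVP in the gas phase. Set against B3LYP-D3(BJ)/def2-SVP, ωB97X-D/6-311+G(d,p)//B3LYP-D3(BJ)/def2-SVP raises the barrier, counted from the separated molecules, by 5.5 kcal/mol; both barriers are in electronic energy in the gas phase.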